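Start with the left-hand side. In `Cl[C:8]([CH:9]=[C:3]=[O:5])=[O:6]`, C8 carries a chlorine and the carbonyl oxygen O6, and a single CH, C9, joins it to the ketene carbon C3, which bears O5. The partner, `C[Si](C)(C)[C:1]#[CH:10]`, has a trimethylsilyl group on C1 and a hydrogen on C10. The two end up as `C[Si](C)(C)[c:1]1[c:3](=[O:5])[cH:9][c:8](Cl)[o:6][cH:10]1`. The ring of that product has six atoms, in the sequence C1, C3, C9, C8, O6, C10. The silyl group stays on C1, the chlorine stays on C8, and O5 remains the ketone oxygen on C3. The new bonds are C3-C1 and O6-C10, O6-C8 and C3-C9 drop to single bonds, C1-C10 drops from a triple to a double bond, and C8-C9 gains double-bond character.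

The step drawn here, read from left to right, is a [4+2] cycloaddition of an alpha-oxoketene with an alkyne to a 4H-pyran-4-one.

The forecaster reasoned that the ketene carbon C3 should be strongly electrophilic. It expected a polar transition state with zwitterionic character, and it reasoned that this would lower the barrier relative to an all-carbon cycloaddition. Alkynes were expected to be poorer partners than alkenes, and that would push the other way. On the driving force, the forecaster reasoned that the ketene unit would become an ordinary conjugated ketone. An alkyne pi bond should give way to two sigma bonds. Loss of the acid chloride carbonyl was expected to take back part of that gain, but the forecaster still expected a downhill step.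

Now for the numbers. The level is ωB97M-V/def2-TZVP//B3LYP-D3(BJ)/def2-SVP in the gas phase and the energies are given in electronic energy, unless something else is named; a barrier is counted from the separated molecules. The climb to the saddle point comes out as a barrier of 20.0 kcal/mol in electronic energy above the separated molecules at ωB97M-V/def2-TZVP//B3LYP-D3(BJ)/def2-SVP in the gas phase. The blind forecast of 22.0 kcal/mol for the barrier in electronic energy above the separated molecules at ωB97M-V/def2-TZVP//B3LYP-D3(BJ)/def2-SVP in the gas phase was 2.0 kcal/mol too high, which counts as a hit.

That bare figure can be refined in stages. Zero-point energy is the vibrational energy a molecule keeps even at absolute zero. With that term included, the calculation shows a barrier of 20.9 kcal/mol in electronic energy with zero-point energy above the separated molecules at ωB97M-V/def2-TZVP//B3LYP-D3(BJ)/def2-SVP in the gas phase. Enthalpy comes next: going from electronic energy to enthalpy at B3LYP-D3(BJ)/def2-SVP in the gas phase moves the barrier, counted from the separated molecules, by 0.6 kcal/mol, which counts as about the same. The free-energy figure stands at a barrier of 32.9 kcal/mol in free energy (harmonic, 1 atm) above the separated molecules at ωB97M-V/def2-TZVP//B3LYP-D3(BJ)/def2-SVP in the gas phase. A different treatment of the low modes brings a barrier of 34.0 kcal/mol in free energy (low modes after Grimme, 1 atm) above the separated molecules at ωB97M-V/def2-TZVP//B3LYP-D3(BJ)/def2-SVP in the gas phase. Changing the standard state of the harmonic figure brings a barrier of 31.0 kcal/mol in free energy (harmonic, 1 M) above the separated molecules at ωB97M-V/def2-TZVP//B3LYP-D3(BJ)/def2-SVP in the gas phase. The same change for the low-mode figure brings a barrier of 32.1 kcal/mol in free energy (low modes after Grimme, 1 M) above the separated molecules at ωB97M-V/def2-TZVP//B3LYP-D3(BJ)/def2-SVP in the gas phase.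

That leaves the question of where the step leads. The path closes with a reaction energy in electronic energy between the minima at the two ends of the path at ωB97M-V/def2-TZVP//B3LYP-D3(BJ)/def2-SVP in the gas phase that comes to -38.7 kcal/mol. The geometry method reports a reaction energy in electronic energy between the minima at the two ends of the path at B3LYP-D3(BJ)/def2-SVP in the gas phase that comes to -43.1 kcal/mol. The separated species show a reaction energy in electronic energy between the separate, relaxed molecules of the two sides at ωB97M-V/def2-TZVP//B3LYP-D3(BJ)/def2-SVP in the gas phase that comes to -42.2 kcal/mol. The blind forecast of -50.0 kcal/mol for the reaction energy in electronic energy between the separate, relaxed molecules of the two sides at ωB97M-V/def2-TZVP//B3LYP-D3(BJ)/def2-SVP in the gas phase was 7.8 kcal/mol too low.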